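`Br[C:6]([CH:1]=[CH2:7])=[CH2:5].O=C[C:4](Cl)=[CH2:2]>>O=C[C@:4]1(Cl)[CH2:7][CH:1]=[C:6](Br)[CH2:5][CH2:2]1`

`CC[C:6]([CH:1]=[CH2:7])=[CH2:5].O=C[C:4](Cl)=[CH2:2]>>CC[C:6]1=[CH:1][CH2:7][C@@:4](Cl)(C=O)[CH2:2][CH2:5]1`

The two reactions drawn here belong to one class: read from left to right, each is a Diels-Alder reaction.

The bromo member and the ethyl member share one dienophile and one set of reacting atoms. The dienophile is an alkene with the double bond C4-C2: C4 carries a chlorine atom and a formyl group, and C2 is a bare methylene end. Each diene is a chain of four carbons in the order C5, C6, C1, C7, with a double bond at each end of the chain. Two new bonds form, C7-C4 and C5-C2, and no bond breaks outright. C1-C6 rises to a double bond. C7-C1 drops to a single bond, C6-C5 drops to a single bond, and C4-C2 drops to a single bond. The one group that is changed stands on C6: a bromine atom in the bromo member, an ethyl group in the ethyl member. C6 is an inner carbon of the diene and forms no new bond of its own; the group therefore sits one atom away from C5, an atom that does. Each product is a cyclohexene whose six ring atoms are C4, C7, C1, C6, C5 and C2, with bromine or ethyl on C6, and chlorine and the formyl group both on C4.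

Which barrier is the lower is said only for gaps over 1.0 kcal/mol; each structure is the one optimised at B3LYP-D3(BJ)/def2-SVP, whatever the level of its energy; the barriers are told in electronic energy, in the gas phase; the zero of both barriers is the separated molecules.

The bromo member comes to a barrier of 8.1 kcal/mol at B3LYP-D3(BJ)/def2-SVP, the ethyl member to one of 7.0 kcal/mol, a gap of 1.1 kcal/mol with the ethyl member as the lower.

At ωB97M-V/def2-TZVP one finds a barrier of 16.2 kcal/mol for the bromo member and of 15.6 kcal/mol for the ethyl member, a gap of 0.6 kcal/mol: too close to call.

The change from B3LYP-D3(BJ)/def2-SVP to ωB97M-V/def2-TZVP moves the bromo member's barrier by +8.1 kcal/mol and the ethyl member's by +8.6 kcal/mol; with its sign, as the ethyl member's barrier less the bromo member's, the gap reads -1.1 kcal/mol and then -0.6 kcal/mol: a move of 0.5 kcal/mol.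

Taking the counted pairs of the class together, 3,504 pairs of 3,747 reactions, the median size of a barrier's move is 6.8 kcal/mol, that of a gap's move 0.4 kcal/mol; 0.8 kcal/mol or less holds for eight of ten gaps; of the 2,050 pairs whose gap is called at B3LYP-D3(BJ)/def2-SVP, the order is kept at ωB97M-V/def2-TZVP by 1,708, turned round by 3 and too close to call for 339; this pair is one of those counted.

Where a further pair of the class comes in, the gap at B3LYP-D3(BJ)/def2-SVP carries over to ωB97M-V/def2-TZVP as it is, within 0.8 kcal/mol in eight cases of ten; a single barrier is another matter: its median move, 6.8 kcal/mol, is at least twice the gap's, 0.4 kcal/mol; these numbers leave aside how near either level comes to the truth.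

For this pair the gap's move is 0.5 kcal/mol: within the 0.8 kcal/mol of eight in ten; the ethyl member has the lower barrier at B3LYP-D3(BJ)/def2-SVP; at ωB97M-V/def2-TZVP the two are too close to call.

How often such an estimate holds was counted on some computed cases of the class; for further cases it may hold less often.

Each member's transition state is the exo one; the endo paths are not compared here.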